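`CN(C)C(=O)[C@@H:1]([CH3:8])[S@@:9](C)=[O:7]`

The single change between these two reactions is the group on S9. You have `[CH3:8][C@H:1](C(=O)N(C)C)[S@@:9](C)=[O:7]` on one side and `CCC[C@H:1]([CH3:8])[S@:9](C)=[O:7]` on the other. In the 1-(dimethylcarbamoyl)ethyl member, C1 carries a dimethylamide group through its carbonyl carbon. In the 2-pentyl member, C1 carries a propyl chain in that place. Everything else you can read off the drawings is shared: C1 is bonded to the methyl carbon C8 and to S9, and S9 holds O7 and a methyl group of its own.

What happens in this step? Read it from `CN(C)C(=O)[C@@H:1]([CH3:8])[S@@:9](C)=[O:7]>>CN(C)C(=O)[CH:1]=[CH2:8].C[S:9][OH:7]`. H8-O7 forms, H8-C8 breaks, C1-S9 breaks, S9-O7 drops to a single bond, and C8-C1 rises to a double bond. You end up with an alkene and a small sulfur fragment holding S9, O7 and H8.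

Where does the change sit? On C1 itself, an atom that gives up its bond to S9. That leaves you with questions. Does a group on C1 move the barrier? Does C1-S9 respond at the transition state? Do H8-C8 and H8-O7 respond? And where does the step end?

Energies need a convention, and ours is this: barriers are counted from the reactant at its lowest located minimum; unless something else is named they are given in electronic energy, in the gas phase, at ωB97M-V/def2-TZVP//B3LYP-D3(BJ)/def2-SVP. How high is the barrier in each member? In the calculation, from the 1-(dimethylcarbamoyl)ethyl member to the 2-pentyl member the barrier in electronic energy above the reactant at its lowest located minimum at ωB97M-V/def2-TZVP//B3LYP-D3(BJ)/def2-SVP in the gas phase goes down by 2.0 kcal/mol, from 37.3 kcal/mol to 35.3 kcal/mol.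

Now turn to the two transition states, with one more convention: bond orders are Wiberg bond orders in the IAO basis, at B3LYP-D3(BJ)/def2-SVP. The group stands on C1. The bond to ask about now is C1-S9. Then come H8-C8 and H8-O7, at the other end of the reacting atoms. What do you find when you set the members side by side? The two members are about the same in the mean share of their change in bond order that the three forming and breaking bonds have made, the share of its change in bond order that H8-O7 has made, the share of its change in bond order that H8-C8 has made, the share of its change in bond order that C1-S9 has made and the synchronicity, all at the transition state. Within one member, the calculation adds that H8-O7, H8-C8 and C1-S9 are about equally far along at the transition state of the 2-pentyl member. And where on the path do these saddle points stand? The transition state is central in both members.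

Where does the step end? Take the separate alkene and sulfur fragment in each case: the reaction energy in electronic energy between the separate, relaxed molecules of the two sides at ωB97M-V/def2-TZVP//B3LYP-D3(BJ)/def2-SVP in the gas phase for the 2-pentyl member, 19.8 kcal/mol, is lower than that for the 1-(dimethylcarbamoyl)ethyl member, 22.0 kcal/mol. Now set the barrier gap you started with beside this comparison: the barrier in electronic energy above the reactant at its lowest located minimum at B3LYP-D3(BJ)/def2-SVP in the gas phase for the 1-(dimethylcarbamoyl)ethyl member, 25.4 kcal/mol, is higher than that for the 2-pentyl member, 23.2 kcal/mol.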